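The bonds to be made and broken are read off the labelled reaction `C[Si](C)(C)O[CH2:2][CH2:3][S@@:6](C)=[O:9]>>C[S:6][OH:9].C[Si](C)(C)O[CH:2]=[CH2:3]`. As drawn, from left to right, this step is a sulfoxide syn elimination. One bond forms, H2-O9, and two bonds break, H2-C2 and C3-S6. The single reactant is a two-carbon chain with a heteroatom group at each end. C3 is a methylene carbon bonded to C2 and to S6. S6 is the sulfur of the sulfoxide: it bears a methyl group, C3 and the doubly bonded O9, and it is drawn as a stereocentre of defined configuration. C2 is a methylene carbon as well. It carries H2, another hydrogen that stays in place, and the oxygen of a trimethylsilyl ether, which links C2 to a silicon bearing three methyl groups. Neither that oxygen nor the silicon belongs to the bonds that change. Traced through the drawn skeleton, O9 is attached to S6, S6 to C3, C3 to C2, and C2 to H2, so the atom that receives H2 and the atom that gives it up are joined by this chain. H2 changes partner from C2 to O9, and the sulfur with its oxygen separates from the carbon chain. C2-C3 rises to a double bond, and S6-O9 drops to a single bond. One molecule thus gives two. The sulfur fragment is methanesulfenic acid, `C[S:6][OH:9]`, in which S6 bears the methyl group and O9, and O9 now bears the former H2; the stereocentre of the reactant is gone. The carbon fragment is the vinyl silyl ether `[CH2:3]=[CH:2]O[Si](C)(C)C`, in which C2 bears one hydrogen and the silyloxy group, and C3 is a terminal methylene end. In this class one molecule passes through the saddle point; level, geometries and harmonic frequencies: B3LYP-D3(BJ)/def2-SVP; an ideal gas, 298.15 K, 1 atm; barriers count from the reactant at its lowest located minimum. The Gibbs free energy of activation is the electronic barrier plus the changes in zero-point energy and thermal enthalpy, plus the entropy term, which is minus the temperature times the change in entropy. This reaction's barrier: 27.3 kcal/mol in electronic energy, 22.5 kcal/mol in free energy; the correction is -4.8 kcal/mol. One molecule keeps its translation and nearly all its rotation: the entropy term alone comes to -0.6 kcal/mol. 66 reactions of the class are counted: their median correction is -4.0 kcal/mol, and four of five run from -4.8 kcal/mol to -3.1 kcal/mol; here it lies at the lower end of that range. For a further reaction of the class: its electronic barrier less 4.0 kcal/mol, margin 0.9 kcal/mol: enough in at least four of five counted reactions. Here: 27.3 kcal/mol less 4.0 kcal/mol leaves 23.3 kcal/mol, against 22.5 kcal/mol computed: 0.8 kcal/mol apart, inside the margin. This step's electronic barrier is better taken from ωB97M-V/def2-TZVP, which on the same geometries gives 40.1 kcal/mol.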